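Read as drawn, the step `C[C:1]1=[C:7](C)[C:8](=O)[CH2:2]O1>>C[C:1]1([C:7](C)=[C:8]=O)O[CH2:2]1` has a methyl group on each of C1 and C7, a ring oxygen on both C1 and C2, and a carbonyl oxygen on C8. Steps of two public data sets, computed anew, with the same pattern of forming, breaking and order-changing bonds between the same elements make up its class. The reactant is a dimethyl furanone, a five-membered ring built from C1, C7, C8, C2 and one oxygen atom that carries no label. C1 and C7 share the ring's double bond, and C7 is also bonded to the carbonyl carbon C8. C2 is a methylene carbon, with two hydrogens, placed between C8 and the ring oxygen. The reacting carbons therefore form an unbroken chain in the reactant, running from C1 through C7 and C8 to C2, while the ring oxygen closes the path from C2 back to C1. In the step, C2-C8 breaks and C2-C1 forms, so the methylene carbon changes its carbon partner and stays attached to the oxygen. C1-C7 drops to a single bond. C8-C7 rises to a double bond. The oxygen on C8 stays in place, and both methyl groups remain on their carbons. At the saddle point, the reacting atoms form a ring of four atoms. What is new in the product is a three-membered oxirane ring made of C1, C2 and the oxygen, with C1 now a saturated ring carbon, and a ketene unit on C1 in which C7 carries the methyl group and is double-bonded to C8.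
Both barriers are electronic energies in the gas phase, counted from the minimum at the reactant end of the path, on geometries from B3LYP-D3(BJ)/def2-SVP. Between B3LYP/def2-SVP and B3LYP-D3(BJ)/def2-SVP this step's barrier moves by +0.1 kcal/mol: from 84.8 kcal/mol to 84.9 kcal/mol. In its class, 808 steps computed alike, the same change comes to -0.4 kcal/mol in the median and to between -1.4 kcal/mol and +0.4 kcal/mol in eight of ten: this step lies inside that span. A small median move, -0.4 kcal/mol: what counts on a next step of this class computed alike is the allowance, 1.0 kcal/mol around the barrier at B3LYP/def2-SVP with the median added: it held in eight of ten or more of these steps. This step's own sum, 84.4 kcal/mol, misses its barrier at B3LYP-D3(BJ)/def2-SVP by 0.5 kcal/mol: within the allowance; taken as it is, the barrier at B3LYP/def2-SVP misses that at B3LYP-D3(BJ)/def2-SVP by 0.1 kcal/mol; this step is one of the 808 steps counted.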